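An acetoxy group and a methyl group sit next to the reacting carbons in `CC(=O)O[C:10]1=[CH:13][CH:5]=[C:2](C)[CH2:1][CH2:12]1.[CH:7]#[CH:3]>>CC(=O)O[c:10]1[cH:13][cH:5][c:2](C)[cH:1][cH:12]1.[CH2:7]=[CH2:3]`. As drawn, from left to right, this step is a transfer of two hydrogens from a cyclohexadiene to an alkyne, drawn as one step. The cyclohexadiene is a six-membered ring in which C10 carries the acetoxy group through its ester oxygen and C2 carries the methyl group. C10 is double-bonded to C13, C5 is double-bonded to C2, and a single bond joins C13 to C5. The two remaining ring carbons, C1 and C12, are neighbouring methylene carbons: C1 is bonded to C2, and C12 is bonded to C10. The alkyne carries one hydrogen on each of C7 and C3, which are joined by a triple bond. The bonds H1-C1 and C12-H12 break, and the bonds H1-C7 and H12-C3 form, with H1 passing from C1 to C7 and H12 from C12 to C3. C7-C3 drops to a double bond. In the ring, C1-C12, C1-C2, C12-C10 and C13-C5 gain double-bond character, while C10-C13 and C5-C2, drawn double, lose double-bond character. The new ring is a benzene ring with one hydrogen on each of C1 and C12, and the new alkene is ethylene, with two hydrogens on each of C7 and C3. Harmonic frequencies, geometries and energies all come from B3LYP-D3(BJ)/def2-SVP; ideal gases, 1 atm each, 298.15 K; both barriers are heights above the separated molecules; throughout this class two molecules meet at the saddle point. Three terms lead from the electronic barrier to the free energy of activation: zero-point energy, thermal enthalpy, and minus the temperature times the entropy, each as a change. For this step the calculation gives 21.4 kcal/mol in electronic energy and 27.8 kcal/mol in free energy: its correction is +6.4 kcal/mol. By itself the entropy term is +10.1 kcal/mol: two molecules that moved freely are one unit at the saddle point, and that motion is now vibration. Four in five corrections among 46 counted steps of this class fall between +7.1 kcal/mol and +9.1 kcal/mol; the median is +7.6 kcal/mol; the step told here lies under that range. To estimate a further step of this class, add 7.6 kcal/mol to its electronic barrier and expect to be within 1.5 kcal/mol, as for at least four in five counted steps. Here: 29.0 kcal/mol by the sum, 27.8 kcal/mol by the calculation: 1.2 kcal/mol apart, inside the margin; the margin is the longer of that range's two sides from the median, so a step beyond the end nearer the median can still lie inside it. With the geometries unchanged, a better level, ωB97M-V/def2-TZVP, gives this step an electronic barrier of 33.0 kcal/mol.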